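Two bonds change in `c1c(F)cc(c(c1)CNC(=O)c1c[n:8]c2n(cccc2)c1=O)F.CNC(=O)[CH2:2][Cl:3]>>N(C(=O)[CH2:2][n+:8]1c2ccccn2c(c(C(NCc2c(F)cc(cc2)F)=O)c1)=O)C.[Cl-:3]`: N8-C2 forms and C2-Cl3 breaks. The drawing shows a substitution of halide by a pyridine-type nitrogen. What has to be known about the atoms involved? N8 is a ring atom of the substrate, one of two ring nitrogens in a fused pair of six-membered rings; it bears no hydrogen and no formal charge as drawn. One neighbour of N8 is a ring carbon with only hydrogen on it, and the next carbon round carries the carboxamide with the difluorobenzyl group. The other neighbour of N8 is the carbon shared by both rings. C2 is a methylene carbon that bears Cl3 and the carbonyl carbon of the methylamide group. In the products N8 carries a formal positive charge and Cl3 is a chloride ion.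

What is the yardstick for each bond? The reactant side gives C2-Cl3 of length 1.79 Å at the start of the path, and the product side gives N8-C2 of length 1.47 Å at the product end of the path. Now the saddle point itself: how long are the two bonds there, and does Cl3 stand opposite N8 at C2? The computed structure shows an N8-C2 separation of 1.91 Å and C2-Cl3 at 2.37 Å at the saddle point, with N8-C2-Cl3 at 174° in the transition structure. Lengths alone leave two things open, how much bonding each pair of atoms shares and which partner gives electrons, and both need a definition: GFN2-xTB provided both the charges and the Wiberg bond orders. How much bonding, then, does each pair share? The saddle point has N8-C2 with a bond order of 0.41 in the transition state and C2-Cl3 with a bond order of 0.45. Which partner gives electrons? The substrate has given up charge at the saddle point, and the chloroacetamide has taken up charge at the transition state. One question remains: how large is the barrier? The zero is the two partners' complex, in gas-phase electronic energy, where nothing else is named. The origin of energies and structures is a neural network potential, OrbMol v2. For this step the calculation shows a barrier that comes to 36.3 kcal/mol. The path was followed from one starting conformer. The potential was trained to match ωB97M-V in def2-TZVPD.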